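Question: which bonds have to be made and broken in `CCC(=O)[C:7]#[N+:9][S-:5].CC(C)(C)[C:3]#[CH:2]>>CCC(=O)[c:7]1[n:9][s:5][c:3](C(C)(C)C)[cH:2]1`?

As drawn, from left to right, this step is a 1,3-dipolar cycloaddition of a nitrile sulfide to an alkyne.

Two bonds are new on the product side: C7-C2 and S5-C3. The reactant `CCC(=O)[C:7]#[N+:9][S-:5]` is a nitrile sulfide in which C7 is triply bonded to N9 and N9 is singly bonded to S5, with a formal plus charge on N9 and a formal minus charge on S5. C7 carries a propanoyl group, whose carbonyl carbon is bonded directly to it. The partner `[CH:2]#[C:3]C(C)(C)C` is tert-butylacetylene, a terminal alkyne with the triple bond C2-C3; C2 bears the terminal hydrogen and C3 bears the tert-butyl group. The new bond C7-C2 joins the carbon bearing the propanoyl group to the alkyne carbon with the hydrogen, and the new bond S5-C3 joins the sulfur to the alkyne carbon with the tert-butyl group. The product `CCC(=O)[c:7]1[cH:2][c:3](C(C)(C)C)[s:5][n:9]1` is an isothiazole, a five-membered ring of three carbons, one nitrogen and one sulfur. N9 and S5 carry no formal charge on the product side. Nothing is broken outright: C7-N9 and C2-C3 are drawn triple on the reactant side and as ring bonds on the product side, each of them double in a drawing with localised bonds.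

In this class two molecules become one; for both reaction energies the reactant side's energy is taken off the product side's: a difference between the separate, relaxed molecules of the two sides; the level is B3LYP-D3(BJ)/def2-SVP in the gas phase, for geometries and harmonic frequencies too. A correction of +4.4 kcal/mol leads from this step's reaction energy of -87.1 kcal/mol in electronic energy to -82.7 kcal/mol with zero-point energy. Zero-point energy is what vibrations hold even at absolute zero; two molecules end as one, so free motion has turned into further vibrations, and the product side holds more zero-point energy. Over all 22,029 computed steps in which two molecules become one, whatever their class, none larger than 28 non-hydrogen atoms, the middle one of the corrections is +4.5 kcal/mol; four in five stay between +3.4 kcal/mol and +5.6 kcal/mol; where no class is known, add 4.5 kcal/mol to the electronic reaction energy and keep a margin of 1.1 kcal/mol. That margin comes from the classes counted, most of them cycloadditions, and holds less often outside them. In this one class 396 steps are counted: median correction +4.1 kcal/mol, four fifths of them between +3.6 kcal/mol and +4.8 kcal/mol; the step told here stands inside that range. The class's rule gives a further step's reaction energy with zero-point energy as its electronic reaction energy plus 4.1 kcal/mol, give or take 0.7 kcal/mol, that range's farthest reach from its median; the two margins come from how far the corrections scatter; the error of the level itself is in neither. Here the rule by the count of molecules yields -82.6 kcal/mol and the calculation -82.7 kcal/mol: a gap of 0.1 kcal/mol, inside that rule's margin of 1.1 kcal/mol. Worked with the class's median, -87.1 kcal/mol plus 4.1 kcal/mol comes to -83.0 kcal/mol, 0.3 kcal/mol from the computed -82.7 kcal/mol, inside the class's margin of 0.7 kcal/mol; here the coarser rule comes nearer.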